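I start from the drawing: `C[CH:7]=[N+:2]=[N-:1].C/[N:4]=[CH:8]/CCC#N>>C[C@@H:7]1[N:2]=[N:1][N:4](C)[C@@H:8]1CCC#N`. A methyl group and a hydrogen sit on C7, and N2 stands next to it, with N1 at the end of the chain. In the other molecule a methyl group sits on N4. C8 carries a hydrogen and a chain of two methylene units that ends in a cyano group. Partner A is `C[CH:7]=[N+:2]=[N-:1]`, which bears N1, N2 and C7, and partner B is `C/[N:4]=[CH:8]/CCC#N`, which bears N4 and C8. The step drawn here, read from left to right, is a 1,3-dipolar cycloaddition of a diazo compound to an imine.

Now the bonds. Two bonds form: C7-C8 and N1-N4. A ring of five atoms closes, running C7, N2, N1, N4, C8. C7-N2 drops to a single bond, and C8-N4 drops to a single bond. The methyl groups and the cyano chain stay where they are as substituents on the new ring.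

That leaves me with open questions. Do the bonds change in one stage or in more? Which partner gives electrons? What does it cost to bend each partner into shape? I take the geometry at the transition state next.

The saddle point has lengths of 2.10 Å for C7-C8 and 2.24 Å for N1-N4 at the transition state. The finished ring has C7-C8 at 1.55 Å at the product end of the path and N1-N4 at 1.37 Å. I need a measure beyond lengths. Charges are IAO charges and bond orders are Wiberg bond orders in the IAO basis, at B3LYP-D3(BJ)/def2-SVP. With that settled, how far has each new bond come? I read C7-C8 with a bond order of 0.43 at the transition state and N1-N4 with a bond order of 0.29. C7-C8 has covered 45% of the way to its product bond order, and N1-N4 has covered 26% of the way to its product bond order. At the transition state, C7-C8 is further along than N1-N4. What about the two bonds that lose order? I find C7-N2 with a bond order of 1.18 at the transition state and C8-N4 with a bond order of 1.53.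

Where on the path am I? The two forming bonds have made 35% of their change in bond order on average, and the transition state is early. As for the stages, along the path the bonds change in one stage.

Which way does charge go? Partner A has given up 0.16 e of charge at the transition state, and partner B has taken up 0.16 e of charge at the transition state. And the frontier orbitals? The gap from the HOMO of partner B to the LUMO of partner A at B3LYP-D3(BJ)/def2-SVP, 5.9 eV, is larger than the gap from the HOMO of partner A to the LUMO of partner B at B3LYP-D3(BJ)/def2-SVP, 5.2 eV.

Now I turn to energies. Unless something else is named, an energy here is an electronic energy at PBE0-D3(BJ)/def2-SVP on geometries from B3LYP-D3(BJ)/def2-SVP in the gas phase, and a barrier is counted from the complex of the two partners. What does the bending cost? The electronic distortion energy of partner A at B3LYP-D3(BJ)/def2-SVP in the gas phase, 21.5 kcal/mol, is larger than that of partner B, 12.2 kcal/mol. The 21.5 kcal/mol of electronic energy to distort partner A, the 12.2 kcal/mol of electronic energy to distort partner B and the electronic interaction energy of -18.9 kcal/mol between them add up to the barrier of 14.8 kcal/mol in electronic energy above the separated molecules at B3LYP-D3(BJ)/def2-SVP in the gas phase.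

How high is the step from the complex? The climb comes out as a barrier of 17.9 kcal/mol in electronic energy above the complex of the two partners at PBE0-D3(BJ)/def2-SVP//B3LYP-D3(BJ)/def2-SVP in the gas phase. Where does it end? The ring closes with a -29.3 kcal/mol reaction energy in electronic energy between the minima at the two ends of the path at PBE0-D3(BJ)/def2-SVP//B3LYP-D3(BJ)/def2-SVP in the gas phase.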